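Start with the groups in `[CH:4]#[N+:5][CH2-:9].CC(C)(C)[C:2]#[C:8]C>>CC(C)(C)[C:2]1=[C:8](C)[CH2:9][N:5]=[CH:4]1`. On the alkyne, C2 carries a tert-butyl group and C8 a methyl group, and neither of these two carbons has a hydrogen. The tert-butyl group is joined to C2 through a carbon that bears three methyl groups. In the other molecule, C4 is a terminal carbon with one hydrogen, triple-bonded to N5. N5 bears a positive charge and is joined to C9, a methylene end with a negative charge. This molecule is a nitrile ylide, and its two carbon ends carry hydrogen alone. The two molecules join end to end, carbon to carbon. C4 bonds to C2, the carbon with the tert-butyl group, and the new bond C4-C2 forms. C9 bonds to C8, the carbon with the methyl group, and the new bond C9-C8 forms in the same step. C2-C8 drops to a double bond. No two atoms that were bonded come apart. The product is a five-membered ring with one nitrogen in it, a cyclic imine. In this ring C4 has a double bond to N5, C9 is a neutral methylene, and N5 has lost its charge.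

This reaction's class has a card (a summary in numbers, counted over reactions of one class), which rests on 30 reactions of our own computing; each is, as drawn, a 1,3-dipolar cycloaddition of a nitrile ylide to an alkyne; without exception they pair a nitrile ylide with a disubstituted alkyne. Energies are electronic energies at ωB97M-V/def2-TZVP//B3LYP-D3(BJ)/def2-SVP in the gas phase; a barrier counts from the complex of the two partners. The card's barriers have a median of 13.1 kcal/mol; eight of ten lie between 10.8 kcal/mol and 16.2 kcal/mol. Estimating each member by the median of all the others gives a mean absolute error of 1.7 kcal/mol, and 70% of the members come out within two kcal/mol. For this reaction, left out of the count, the card says 13.1 kcal/mol. Computed for this reaction itself, the barrier is 15.2 kcal/mol. The range of eight in ten of the card's barriers has this one inside it. By 2.1 kcal/mol the estimate is too low: a miss about as large as the card's mean error, 1.7 kcal/mol. At the saddle point, C4-C2 spans 2.33 Å to 2.51 Å over the card's middle eight tenths, is estimated at 2.45 Å and calculated at 2.51 Å; C9-C8 spans 2.42 Å to 2.63 Å over the card's middle eight tenths, is estimated at 2.54 Å and calculated at 2.42 Å. Of the two forming bonds the estimate makes C9-C8 the longer; in the calculation it is C4-C2: the wrong way round.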